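In `C/C=[CH:8]\[N+:1](=C\N)[O-:3]>>C/C=[CH:8]\[O:3]/[N:1]=C\N` two bonds change: C8-O3 has to be made and C8-N1 has to be broken. The steps classed with this one are steps that start from one molecule, taken from a public data set and computed anew; they share one pattern of bonds with it: a carbon-oxygen bond forms and a carbon-nitrogen bond breaks. The sorting looks at the changing bonds and at which of them share an atom, at nothing beyond in the molecule; the members hold up to 10 non-hydrogen atoms.

The reactant is one open-chain molecule, and N1 stands at its centre with three neighbours: the alkene carbon C8, the oxygen O3, and a carbon joined to N1 by a double bond. As drawn, N1 bears a formal positive charge and O3 a formal negative charge, and O3 is a terminal oxygen whose sole neighbour is N1. C8 carries one hydrogen and a double bond to the next carbon of the propenyl chain, and that carbon holds a methyl group. The carbon doubly bonded to N1 carries one hydrogen and an amino group. C8 and O3 stand one atom apart in the reactant, both attached to N1, and the two changing bonds share C8. In the product C8 bears O3 in place of N1. O3 is now a neutral oxygen between C8 and N1, and N1 is a neutral nitrogen with two neighbours, O3 and its doubly bonded carbon.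

Both barriers count from the minimum at the reactant end of the path, at B3LYP-D3(BJ)/def2-SVP, with geometries and harmonic frequencies of that level, as an ideal gas at 298.15 K and 1 atm; in this class one molecule passes through the saddle point. The Gibbs free energy of activation is the electronic barrier plus the changes in zero-point energy and thermal enthalpy, plus the entropy term, which is minus the temperature times the change in entropy. The electronic barrier of this step, 50.7 kcal/mol, becomes 48.9 kcal/mol in free energy: the correction amounts to -1.8 kcal/mol. The class is counted over 137 steps: their median correction is -2.3 kcal/mol, and four in five of them fall between -3.4 kcal/mol and -0.6 kcal/mol; the step told here lies inside that range. A margin of 1.7 kcal/mol around the electronic barrier less 2.3 kcal/mol took in at least four in five of these steps: keep it for a further step. The rule's answer for this step is 48.4 kcal/mol, the calculated barrier 48.9 kcal/mol; they part by 0.5 kcal/mol: inside the margin.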